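How high is the climb from an open chain with a ketene end to a ring ketone? The step as drawn is `C/[CH:4]=[CH:9]/[CH:2]=[CH:8]\[C:7](c1ccncc1)=[C:1]=O>>C[C@H:4]1[CH:9]=[CH:2][CH:8]=[C:7](c2ccncc2)[C:1]1=O`.

As drawn, from left to right, this step is a six-electron ring closure of a dienylketene to a cyclohexa-2,4-dienone.

Start at the ketene end. C1 is bonded to the oxygen and doubly bonded to C7, and C7 also bears the pyridine ring. From C7 the chain runs through C8, C2 and C9 to C4, which carries the methyl group. C8-C2 and C9-C4 are drawn double, C7-C8 and C2-C9 single.

The product carries a six-membered ring. The new bond is C1-C4, and it joins the two ends of the chain. C1-C7, C8-C2 and C9-C4 each drop to a single bond. C7-C8 and C2-C9 each rise to a double bond. C1 keeps its oxygen, now as a ketone. No atom leaves, so the two sides are isomers.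

How close have the chain ends come at the top of the path? Between them the calculation finds a C1-C4 distance of 2.22 Å at the transition state, to be read beside a C1-C4 distance of 1.54 Å at the product end of the path.

Charges are IAO charges and bond orders are Wiberg bond orders in the IAO basis, at B3LYP-D3(BJ)/def2-SVP. How far has the new bond come by then, and where do the bonds along the chain stand? The ring-to-be has C1-C4 with a bond order of 0.27 at the transition state. C1-C4 stands at 26% of its change in bond order. At the ketene end of the chain stand C1-C7 with a bond order of 1.41 and C7-C8 with a bond order of 1.22. Along the rest of the chain come C8-C2 with a bond order of 1.59, C2-C9 with a bond order of 1.25 and C9-C4 with a bond order of 1.57.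

Where does that place the saddle point between the two sides, and does anything interrupt the way there? This is an early transition state. The path runs in one stage.

Now the height of the climb. Barriers are counted from the reactant at its lowest located minimum; unless something else is named they are given in free energy (low modes after Grimme, 1 atm), in the gas phase, at ωB97M-V/def2-TZVP//B3LYP-D3(BJ)/def2-SVP. For this step the calculation gives a barrier of 13.7 kcal/mol in free energy (low modes after Grimme, 1 atm) above the reactant at its lowest located minimum at ωB97M-V/def2-TZVP//B3LYP-D3(BJ)/def2-SVP in the gas phase.

What does a solvent around the molecule do to that? Going from the gas phase to the SMD (solvation model based on density) continuum model of acetonitrile at B3LYP-D3(BJ)/def2-SVP, in electronic energy, moves the barrier, counted from the reactant at its lowest located minimum, by 0.0 kcal/mol, which counts as about the same. With the other solvent, going from the gas phase to the SMD (solvation model based on density) continuum model of toluene at B3LYP-D3(BJ)/def2-SVP, in electronic energy, moves the barrier, counted from the reactant at its lowest located minimum, by 0.2 kcal/mol, which counts as about the same.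

And where does the step end? The ring ketone is reached with a -21.5 kcal/mol reaction energy in free energy (low modes after Grimme, 1 atm) between the separate, relaxed molecules of the two sides at ωB97M-V/def2-TZVP//B3LYP-D3(BJ)/def2-SVP in the gas phase.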